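`C/[N+:7]([CH2-:8])=[CH:3]\C#N.C[CH:9]=[CH2:2]>>C[N:7]1[CH2:8][CH2:2][C@H:9](C)[C@H:3]1C#N`

`C/[N+:7]([CH2-:8])=[CH:3]\C#N.COC[CH:9]=[CH2:2]>>COC[C@H:9]1[C@H:3](C#N)[N:7](C)[CH2:8][CH2:2]1`

One class holds both reactions shown: taken from left to right as drawn, either one is a 1,3-dipolar cycloaddition of an azomethine ylide to an alkene.

In both the methyl member and the methoxymethyl member, the left-hand side holds the same azomethine ylide, `C/[N+:7]([CH2-:8])=[CH:3]\C#N`, in which N7 carries a methyl group and is bonded to the methylene carbon C8 and to C3, the carbon bearing the cyano group. Its partner is an alkene whose terminal carbon C2 is doubly bonded to C9: `C[CH:9]=[CH2:2]` in the methyl member, `COC[CH:9]=[CH2:2]` in the methoxymethyl member. The right-hand side of each reaction is a single molecule, `C[N:7]1[CH2:8][CH2:2][C@H:9](C)[C@H:3]1C#N` and `COC[C@H:9]1[C@H:3](C#N)[N:7](C)[CH2:8][CH2:2]1` respectively, built on a saturated five-membered ring with one nitrogen atom. The ring runs N7, C8, C2, C9, C3. Two bonds form, C3-C9 and C8-C2. C9-C2 drops to a single bond, and the double bond at N7 appears as a single bond on the right-hand side. The one group changed is the substituent on C9, a methyl group in the methyl member and a methoxymethyl group in the methoxymethyl member. On both sides it stands directly on C9, an atom whose bonds change. The oxygen of the methoxymethyl group is one atom removed from C9, with a methylene carbon between them.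

A reaction energy is, for both members, the difference between the separate, relaxed molecules of the two sides, left-hand side subtracted from right-hand side; two reaction energies within 1.0 kcal/mol of each other are too close to call; otherwise the more negative one is named as the lower; structures are not part of the comparison: reactants and products are those optimised at B3LYP-D3(BJ)/def2-SVP for both levels; the reaction energies compared are electronic ones, for the gas phase.

At M06-2X/def2-TZVP the reaction energy of the methyl member is -60.9 kcal/mol and that of the methoxymethyl member -63.1 kcal/mol: the methoxymethyl member is lower in reaction energy by 2.2 kcal/mol.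

At ωB97M-V/def2-TZVP the methyl member shows a reaction energy of -65.2 kcal/mol, the methoxymethyl member one of -67.8 kcal/mol, so that the methoxymethyl member lies 2.6 kcal/mol lower.

On paper, the methoxymethyl member's reaction forwards and the methyl member's backwards add up to an exchange, whose energy is the methoxymethyl member's reaction energy less the methyl member's.

Putting ωB97M-V/def2-TZVP in place of M06-2X/def2-TZVP shifts the methyl member's reaction energy by -4.3 kcal/mol and the methoxymethyl member's by -4.7 kcal/mol; that takes the difference from -2.2 kcal/mol to -2.6 kcal/mol: a change of 0.4 kcal/mol.

For this class the count runs over 603 pairs, which draw on 487 reactions: this change of level shifts a reaction energy by 4.4 kcal/mol and the difference within a pair by 0.3 kcal/mol, median sizes; in eight pairs out of ten the difference changes by at most 0.7 kcal/mol; for the 473 pairs that can be ranked at M06-2X/def2-TZVP, the ranking at ωB97M-V/def2-TZVP is the same in 445, reversed in none and too close to call in 28; the pairs counted for the class include this pair.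

On a further pair from this class, estimate the difference at ωB97M-V/def2-TZVP by the one at M06-2X/def2-TZVP; eight times out of ten the two lie within 0.7 kcal/mol; the ranking is kept in 445 of 473 ranked pairs; single reaction energies are shifted at least twice as much, 4.4 kcal/mol against 0.3 kcal/mol in the median; the counts compare one setting with the other and give no verdict on either level.

This pair's own difference changes by 0.4 kcal/mol between the two settings, within the rule's 0.7 kcal/mol; the methoxymethyl member stays the lower member, at M06-2X/def2-TZVP and at ωB97M-V/def2-TZVP.

How often such an estimate holds was counted on some computed cases of the class; for further cases it may hold less often.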